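Let us stand at the board and write down what we have: `c1ccc([N+:8](=[CH2:4])[O-:6])cc1.C/[CH:7]=[CH:5]/C=O>>C[C@H:7]1[CH2:4][N:8](c2ccccc2)[O:6][C@@H:5]1C=O`. On the left, N8 carries a phenyl ring, a formal positive charge, the oxygen O6 with its formal negative charge, and a double bond to C4, a methylene end. In the other partner, C7 carries a methyl group, C5 carries a formyl group, and a double bond joins the two carbons.

As drawn, from left to right, this step is a 1,3-dipolar cycloaddition of a nitrone to an alkene.

Now we mark up the drawing. Two bonds form, C4-C7 and O6-C5. In the same step C4-N8 drops to a single bond and C7-C5 drops to a single bond. The phenyl ring stays on N8, the methyl group stays on C7, and the formyl group stays on C5. N8 and O6 remain joined, and the charges drawn on them are gone from the product, `C[C@H:7]1[CH2:4][N:8](c2ccccc2)[O:6][C@@H:5]1C=O`. That structure holds a new ring of five atoms, with the nitrogen and the oxygen side by side. At the transition state that we follow, C4, N8, O6, C5 and C7 form a ring of five atoms; its shape is exo, with the formyl group as the reference group, and the carbonyl group on C5 is s-cis.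

We fix our terms here. Unless the sentence names something else, read every energy as electronic energy at B3LYP-D3(BJ)/def2-SVP in the gas phase and every barrier as measured from the complex of the two partners. Charges are IAO charges and bond orders are Wiberg bond orders in the IAO basis.

We put a finger on C4-C7 and O6-C5: once 26% of the stretch of the path in which the bonds change lies behind, the electronic energy at B3LYP-D3(BJ)/def2-SVP in the gas phase has come to 6.6 kcal/mol above the complex of the two partners; C4-C7 measures 2.33 Å (bond order 0.20), O6-C5 measures 2.49 Å (0.11).

Where does the transition state lie on this stretch? The transition state lies at 42% of the stretch of the path in which the bonds change. How high does it stand? The calculation gives an 8.9 kcal/mol barrier in electronic energy above the complex of the two partners at B3LYP-D3(BJ)/def2-SVP in the gas phase. Beside that barrier stands a 13.6 kcal/mol barrier in electronic energy above the complex of the two partners at ωB97M-V/def2-TZVP//B3LYP-D3(BJ)/def2-SVP in the gas phase.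

How far have C4-C7 and O6-C5 come at the transition state? The two forming bonds have made 36% of their change in bond order at the transition state, on average: by that measure (under 40% early, over 60% late) it is early; where it lies on the way, in per cent of the stretch, is another measure. Do these two bonds change together, or one after the other? Along the path O6-C5 lags behind C4-C7. Each bond can be given its own mark on the board: C4-C7 has made half of its change by 43% of the stretch of the path in which the bonds change, and O6-C5 has made half of its change by 69% of that stretch. Along the path the bonds change in one stage.

We put the finger back on C4-C7 and O6-C5: once 98% of the stretch of the path in which the bonds change lies behind, the electronic energy at B3LYP-D3(BJ)/def2-SVP in the gas phase has come to 13.7 kcal/mol below the complex of the two partners; C4-C7 measures 1.56 Å (bond order 0.95), O6-C5 measures 1.61 Å (0.83).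

From the point at 98% of that stretch the energy has 7.1 kcal/mol yet to fall to the minimum at the product end of the path. The step has a reaction energy of -20.8 kcal/mol in electronic energy between the minima at the two ends of the path at B3LYP-D3(BJ)/def2-SVP in the gas phase.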